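In the reaction `O=C[C:9]([CH:6]=[CH2:2])=[CH2:1].c1cc(C[CH:7]=[O:5])co1>>O=C[C:9]1=[CH:6][CH2:2][O:5][C@H:7](Cc2ccoc2)[CH2:1]1`, a formyl group stands on C9, the inner diene carbon next to the methylene end C1, while C6, next to the other methylene end C2, bears a hydrogen. In the partner, the aldehyde carbon C7 bears O5, a hydrogen and a methylene group that links it to a furan ring. The step drawn here, read from left to right, is a hetero-Diels-Alder reaction of a diene with a heterodienophile. Two bonds form, C1-C7 and C2-O5, and the six-membered ring of the product closes. C7-O5, C1-C9 and C6-C2 each drop to a single bond, and C9-C6 rises to a double bond. At the transition state the reacting atoms form a ring of six atoms, and its shape is endo.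

How high is the barrier of this saddle point? Which number does the word stand for, and how far do the numbers differ from one kind of energy to the next, and from one level of theory to the next? Unless something else is named, barriers are counted from the separated molecules and given in electronic energy, in the gas phase, at ωB97M-V/def2-TZVP//B3LYP-D3(BJ)/def2-SVP. The calculation arrives at a barrier that comes to 21.3 kcal/mol above the separated molecules, in electronic energy at ωB97M-V/def2-TZVP//B3LYP-D3(BJ)/def2-SVP in the gas phase.

Zero-point energy comes in next, and the same saddle point then shows a barrier that comes to 23.5 kcal/mol above the separated molecules, in electronic energy with zero-point energy at ωB97M-V/def2-TZVP//B3LYP-D3(BJ)/def2-SVP in the gas phase. For the level of the geometries, going from electronic energy to electronic energy with zero-point energy at B3LYP-D3(BJ)/def2-SVP in the gas phase raises the barrier, counted from the separated molecules, by 2.2 kcal/mol. The next kind of energy is enthalpy, with a barrier that comes to 22.5 kcal/mol above the separated molecules, in enthalpy at ωB97M-V/def2-TZVP//B3LYP-D3(BJ)/def2-SVP in the gas phase. At the level of the geometries, going from electronic energy to enthalpy at B3LYP-D3(BJ)/def2-SVP in the gas phase raises the barrier, counted from the separated molecules, by 1.2 kcal/mol. Free energy with harmonic modes gives a barrier that comes to 38.0 kcal/mol above the separated molecules, in free energy (harmonic, 1 atm) at ωB97M-V/def2-TZVP//B3LYP-D3(BJ)/def2-SVP in the gas phase. For the level of the geometries, going from electronic energy to free energy (harmonic, 1 atm) at B3LYP-D3(BJ)/def2-SVP in the gas phase raises the barrier, counted from the separated molecules, by 16.7 kcal/mol.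

The treatment of low modes after Grimme places the entropy of each vibration between that of a harmonic oscillator and that of a free rotor, closer to the rotor the softer the vibration, and leaves zero-point energy and enthalpy harmonic. With that treatment the saddle point stands at a barrier that comes to 38.3 kcal/mol above the separated molecules, in free energy (low modes after Grimme, 1 atm) at ωB97M-V/def2-TZVP//B3LYP-D3(BJ)/def2-SVP in the gas phase. The standard state is the remaining choice. Moving to the other standard state, the harmonic treatment gives a barrier that comes to 36.1 kcal/mol above the separated molecules, in free energy (harmonic, 1 M) at ωB97M-V/def2-TZVP//B3LYP-D3(BJ)/def2-SVP in the gas phase, and the treatment after Grimme gives a barrier that comes to 36.4 kcal/mol above the separated molecules, in free energy (low modes after Grimme, 1 M) at ωB97M-V/def2-TZVP//B3LYP-D3(BJ)/def2-SVP in the gas phase. For the level of the geometries, going from electronic energy to free energy (low modes after Grimme, 1 M) at B3LYP-D3(BJ)/def2-SVP in the gas phase raises the barrier, counted from the separated molecules, by 15.1 kcal/mol.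

What does the same saddle point give at other levels of theory? On the geometries optimised at B3LYP-D3(BJ)/def2-SVP, the saddle point's and those of the minima on both sides, the barrier in electronic energy above the separated molecules in the gas phase comes to 14.8 kcal/mol at B3LYP-D3(BJ)/def2-SVP, 25.4 kcal/mol at B3LYP/6-31G(d), 20.2 kcal/mol at ωB97X-D/6-311+G(d,p), 22.1 kcal/mol at ωB97X-D/def2-TZVP and 21.3 kcal/mol at ωB97M-V/def2-TZVP. Set against the level of the geometries, with B3LYP-D3(BJ)/def2-SVP as the reference, B3LYP/6-31G(d)//B3LYP-D3(BJ)/def2-SVP gives a barrier, counted from the separated molecules, that is 10.6 kcal/mol higher, in electronic energy in the gas phase. In the same comparison, with B3LYP-D3(BJ)/def2-SVP as the reference, ωB97X-D/6-311+G(d,p)//B3LYP-D3(BJ)/def2-SVP gives a barrier, counted from the separated molecules, that is 5.4 kcal/mol higher, in electronic energy in the gas phase. The last entry of that comparison is this: with B3LYP-D3(BJ)/def2-SVP as the reference, ωB97X-D/def2-TZVP//B3LYP-D3(BJ)/def2-SVP gives a barrier, counted from the separated molecules, that is 7.3 kcal/mol higher, in electronic energy in the gas phase.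

Where does the step lead? The path ends with a reaction energy that comes to -23.6 kcal/mol between the minima at the two ends of the path, in electronic energy at B3LYP-D3(BJ)/def2-SVP in the gas phase. The same path has a reaction energy that comes to -24.8 kcal/mol between the minima at the two ends of the path, in electronic energy at ωB97M-V/def2-TZVP//B3LYP-D3(BJ)/def2-SVP in the gas phase.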